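I start with the groups on the reacting atoms. `c1ccc(-c2cc(NCc3cccnc3)n3ncc([S@@:3]([CH2:5][CH:9]=[CH2:6])=[O:1])c3n2)cc1>>c1ccc(-c2cc(NCc3cccnc3)n3ncc([S:3][O:1][CH2:6][CH:9]=[CH2:5])c3n2)cc1` S3 carries three things: O1, the methylene carbon C5 of the allyl chain, and a carbon of the fused ring system. C5 is bonded to C9, and C9 is double-bonded to the terminal carbon C6. The fused ring system also bears a phenyl group and an amine side chain with a pyridine ring. Neither group is bonded to a reacting atom, so I set them aside.

The drawing shows a [2,3]-sigmatropic shift of an allyl sulfoxide.

Now I write down the changes. C6-O1 forms. C5-S3 breaks. C9-C5 rises to a double bond. C6-C9 drops to a single bond. S3-O1 drops to a single bond. In the product, O1 is bonded to both S3 and C6, and S3 keeps the ring.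

So I have two questions about the saddle point. How close are C6 and O1? How far apart are C5 and S3?

The optimised structure has C6-O1 at 1.97 Å and C5-S3 at 2.41 Å at the transition state. I need the reference distances too. The reactant has a C5-S3 distance of 1.83 Å at the reactant end of the path, and the product has a C6-O1 distance of 1.43 Å at the product end of the path.

Next I turn from distances to bond orders. Here, GFN2-xTB supplied the Wiberg bond orders. I take the two bonds to the allyl chain together, and the saddle point shows a C6-O1 bond order of 0.37 at the transition state and a C5-S3 bond order of 0.36. Inside the chain, I find a C9-C5 bond order of 1.51 and a C6-C9 bond order of 1.43. I check the sulfur-oxygen link as well, and the calculation has an S3-O1 bond order of 1.58.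

Now I ask how high the step is.

OrbMol v2, a neural network potential, gave the geometries and energies.

For the energies, the measure is electronic energy in the gas phase, the zero the minimum at the reactant end of the path, save where noted. The step has a barrier of 25.7 kcal/mol. Only one starting conformer was followed.

Where does it finish? I read off a reaction energy of -2.8 kcal/mol between the minima at the two ends of the path. The potential was trained to reproduce ωB97M-V/def2-TZVPD. A fit to DFT on like steps lowered the energy of the saddle point by three tenths of a kcal/mol. The sign of the gas-phase reaction energy is no guide to solution, where an allylic sulfoxide is as a rule favoured over its sulfenate, though less so with an electron-poor ring on sulfur.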